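`N[C:2](=O)[O:1]N[CH:4]=[O:6]`

How does this molecule reorganise its bonds, and what barrier does the step carry?

At the saddle point the bonds change in a ring of four atoms, C2, O1, C4 and O6, and the reaction as drawn is `N[C:2](=O)[O:1]N[CH:4]=[O:6]>>N[C:2](=O)[O:6][C@@H:4]1N[O:1]1`. Two carbon-oxygen bonds form, a carbon-oxygen bond breaks and a carbon-oxygen double bond becomes a single bond: this pattern the step shares with the other members of its class, steps that start from one molecule, all from two public data sets, all recomputed at one level. For the class it counts which bonds change and which of them share an atom, nothing else in the molecule; no member has more than 10 non-hydrogen atoms.

The reactant is an open chain. C2 is a carbonyl carbon that bears an amino group and a doubly bonded oxygen, and it is singly bonded to O1. O1 is bonded to a nitrogen that carries one hydrogen, and this nitrogen is bonded to C4. C4 is the carbon of a formyl group: it bears one hydrogen and the doubly bonded O6. O1 and C4 are both attached to that one nitrogen, and C2 and O6 are unbonded in the reactant.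

In the step, C2-O1 breaks and C2-O6 forms, which moves the unit of C2, with its amino group and carbonyl oxygen, from O1 to O6. C4-O1 forms, and C4-O6 drops to a single bond. The product holds a new three-membered ring of C4, O1 and the nitrogen, and C4, now a stereocentre, bears O6 as well as its hydrogen.

One level throughout, B3LYP-D3(BJ)/def2-SVP, gas phase, geometries and harmonic frequencies included; in this class one molecule passes through the saddle point; each barrier is taken from the minimum at the reactant end of the path. No vibration is ever at rest; what all of them keep at absolute zero is the zero-point energy, and its change enters the barrier. -1.4 kcal/mol: that is the correction of this step, whose barrier is 71.2 kcal/mol in electronic energy and 69.8 kcal/mol with zero-point energy. 65 steps of the class are counted: their median correction is -1.8 kcal/mol, and four of five run from -3.2 kcal/mol to -1.1 kcal/mol; this step's correction lies inside that range. An estimate for a further step of the class: its electronic barrier with 1.8 kcal/mol taken off, give or take 1.4 kcal/mol; at least four counted steps in five bear that out. What the median correction gives here, 69.4 kcal/mol, misses the computed 69.8 kcal/mol by 0.4 kcal/mol: inside the margin.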